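What can be trusted before any energy is the drawing, so start there. Take `N#C[C:4]1=[C:5](Oc2ccccc2)[C@@H:7]2O[C@H:1]1[CH:8]=[CH:6]2`. Its skeleton is a six-membered carbon ring spanned by one oxygen bridge. The oxygen links C1 and C7. C4 carries the cyano group and C5 carries the phenoxy group, with a double bond between these two carbons. C4 is bonded to C1, and C5 is bonded to C7. The remaining two ring carbons, C8 on C1 and C6 on C7, share a second double bond and carry hydrogen and nothing else. Each of C1 and C7 thus holds three ring bonds: one to the oxygen, one to the substituted two-carbon bridge and one to the bare two-carbon bridge.

Which bonds can go? Each way out keeps the oxygen in place and cuts one two-carbon bridge free. One way is `N#C[C:4]1=[C:5](Oc2ccccc2)[C@@H:7]2O[C@H:1]1[CH:8]=[CH:6]2>>N#C[c:4]1[c:5](Oc2ccccc2)[cH:7]o[cH:1]1.[CH:6]#[CH:8]`. There C7-C6 and C1-C8 break, and the bare bridge leaves as acetylene, `C#C`, while the ring that remains is the furan `N#Cc1cocc1Oc1ccccc1`, with the cyano and phenoxy groups on neighbouring carbons. The other way is `N#C[C:4]1=[C:5](Oc2ccccc2)[C@H:7]2O[C@@H:1]1[CH:8]=[CH:6]2>>N#C[C:4]#[C:5]Oc1ccccc1.o1[cH:7][cH:6][cH:8][cH:1]1`. This drawing starts from the mirror image of the reactant above, but either enantiomer can take either path. Here C7-C5 and C1-C4 break, and the substituted bridge leaves as the alkyne `N#CC#COc1ccccc1`, cyano group at one end and phenoxy group at the other, while the parent furan, `[cH:8]1[cH:6][cH:7]o[cH:1]1`, stays behind. C1 and C7 give up a bond in either case; what differs is the partner they let go.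

What would one expect from these structures alone? The forecaster reasoned that the cyano group and the ether oxygen would stabilize the character developing on the departing carbons. It expected the donor-acceptor pairing to stabilize the departing alkyne as well, and the transition state would inherit much of that. The forecaster thought that acetylene would have nothing to delocalize the developing bonds. The forecaster judged that substituents on the furan would contribute too little to make up for this. The forecaster expected that loss of the more substituted bridge would have the clearly lower barrier.

Now the barriers. Barriers are counted from the reactant at its lowest located minimum; unless something else is named they are given in electronic energy, in the gas phase, at ωB97M-V/def2-TZVP//B3LYP-D3(BJ)/def2-SVP. The blind forecast that the loss of more substituted bridge path would have the lower barrier does not hold: the barrier in electronic energy above the reactant at its lowest located minimum at ωB97M-V/def2-TZVP//B3LYP-D3(BJ)/def2-SVP in the gas phase on the loss of more substituted bridge path, 45.6 kcal/mol, and that on the loss of less substituted bridge path, 46.1 kcal/mol, are about the same.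

What do the two saddle points look like? That needs a measure of how far each bond has changed: the charges are IAO charges and the bond orders are of Wiberg's kind, in the IAO basis, at B3LYP-D3(BJ)/def2-SVP. The transition state is late in both paths. Take the breaking bonds of the path that expels acetylene: C7-C6 stands at 64% of its change in bond order at the transition state of the loss of less substituted bridge path, and C1-C8 stands at 59% of its change in bond order. Do the two breaking bonds of the other path keep pace with each other? C7-C5 stands at 48% of its change in bond order at the transition state of the loss of more substituted bridge path, and C1-C4 stands at 77% of its change in bond order. At the transition state of the loss of more substituted bridge path, C1-C4 is further along than C7-C5.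

How wide is the gap between the two barriers, and may a path be named from it? The barrier in electronic energy above the reactant at its lowest located minimum at ωB97M-V/def2-TZVP//B3LYP-D3(BJ)/def2-SVP in the gas phase of the loss of less substituted bridge path and that of the loss of more substituted bridge path lie 0.5 kcal/mol apart, which counts as about the same. The loss of more substituted bridge path and the loss of less substituted bridge path lie too close to name a winner.

A careful reader will still ask what else can be compared at the two saddle points. Begin with the carbons that keep the oxygen. The charge on C7 at the transition state of the loss of more substituted bridge path, 0.06 e, is more positive than that at the transition state of the loss of less substituted bridge path, 0.02 e, and the charge on C1 at the transition state of the loss of more substituted bridge path, 0.09 e, and that at the transition state of the loss of less substituted bridge path, 0.08 e, are about the same. The carbons that leave are the next thing to ask about. On the path that expels acetylene, the departing bridge shows C8 with a charge of -0.22 e at the transition state of the loss of less substituted bridge path and C6 with a charge of -0.22 e. On the path that expels the alkyne, the departing bridge shows C4 with a charge of -0.22 e at the transition state of the loss of more substituted bridge path and C5 with a charge of 0.18 e.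

What about the two sides of each reaction, once the fragments stand apart? The reaction energy in electronic energy between the separate, relaxed molecules of the two sides at ωB97M-V/def2-TZVP//B3LYP-D3(BJ)/def2-SVP in the gas phase on the loss of less substituted bridge path, 24.0 kcal/mol, is lower than that on the loss of more substituted bridge path, 26.2 kcal/mol.

The last question is how much the pair of barriers depends on the method. The barrier in electronic energy above the reactant at its lowest located minimum at B3LYP-D3(BJ)/def2-SVP in the gas phase on the loss of less substituted bridge path, 40.8 kcal/mol, is higher than that on the loss of more substituted bridge path, 35.3 kcal/mol.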